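A: The forecaster could see the structures and the bonds that change, and it could see no number of the calculation. The step as drawn is `COCCN(C(=O)[CH2:7][Cl:2])C(=C(C)C)c1ccc(Oc2ccccc2)cc1.C[S-:5]>>c1(Oc2ccc(C(N(C(=O)[CH2:7][S:5]C)CCOC)=C(C)C)cc2)ccccc1.[Cl-:2]`.

B: What stands around the reacting atoms?

A: C7 is a methylene carbon between the amide carbonyl and Cl2. S5 is the negatively charged sulfur of the methanethiolate, with one methyl group on it. The amide nitrogen also carries a methoxyethyl chain and an alkene carbon, and that alkene carbon bears a phenoxyphenyl ring. C7-S5 forms and C7-Cl2 breaks.

A: The change drawn is a displacement of chloride from a chloroacetamide by a thiolate.

B: How did the forecaster picture that?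

A: The forecaster pictured a direct backside attack of S5 at C7, with the chloride leaving in one concerted motion. It thought the neighbouring carbonyl should make C7 a good centre for displacement.

B: And the height of the barrier?

A: The forecaster assumed a bare and strongly nucleophilic thiolate. It reasoned that the attraction between the two partners should pay part of the price. It expected the carbonyl to lower the barrier, and it expected some lost attraction between the partners to offset a little of that. It reasoned that the free energy correction should change little, because both points are single associated species.

B: And the two lengths?

A: The forecaster argued that chloride should be a more stable anion than methanethiolate, so the step should be clearly exothermic. It concluded that the transition state should be early. It expected C7-Cl2 to be stretched only moderately from its normal value, and it expected the forming C7-S5 to remain long.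

B: What does the calculation give?

A: The origin of both geometries and energies is OrbMol v2 (a neural network potential). Gas-phase free energy (low modes treated after Grimme, 298 K, 1 atm) is meant, counted from the complex of the two partners, unless noted.

B: How large is the barrier?

A: The step faces a 6.8 kcal/mol barrier. The blind forecast of 6.0 kcal/mol for the barrier came out 0.8 kcal/mol too low. The path began from a single initial conformer.

B: What do the two changing bonds look like at the transition state?

A: GFN2-xTB provided the Wiberg bond orders and the charges. The calculation yields a C7-S5 bond order of 0.35 at the saddle and a C7-Cl2 bond order of 0.51.

B: Does charge move between the partners?

A: The methanethiolate has given up charge at the saddle point, and the substrate has taken up charge at the saddle point.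

B: What of the breaking bond?

A: The optimised structures have a C7-Cl2 length of 1.80 Å at the path's reactant end and C7-Cl2 at 2.16 Å at the saddle. The forecast of 2.18 Å for C7-Cl2 proved 0.02 Å too long.

B: And the new bond?

A: Computed, it has a C7-S5 distance of 1.82 Å at the end of the path and C7-S5 at 2.54 Å at the saddle. The guess of 2.60 Å for C7-S5 lay 0.06 Å too long. The potential was fitted to ωB97M-V/def2-TZVPD.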